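Before any number is quoted, what do the drawn structures say? The reactant `C[C:5]([O:3][C@H:6](C(F)F)[CH:1]=[CH2:9])=[CH2:4]` is an ether. Its oxygen O3 joins two carbons, C5 and C6. C5 bears a methyl group and is double-bonded to the methylene end C4. C6 bears a difluoromethyl group and the vinyl group made of C1 and C9. In the product `C[C:5](=[O:3])[CH2:4][CH2:9]/[CH:1]=[CH:6]/C(F)F` the oxygen belongs to a ketone, and the difluoromethyl group stands on an alkene carbon. Reading one structure against the other, C4-C9 forms and O3-C6 breaks. C5-O3 rises to a double bond, as does C6-C1, while C4-C5 drops to a single bond, as does C1-C9. At the transition state the six reacting atoms form a ring, and its shape is a boat.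

How high is the saddle point, and in which kind of energy is that height meant? How does the figure change when vibrations, temperature and a standard state come in? A convention has to be fixed beforehand: barriers are counted from the reactant at its lowest located minimum; unless something else is named they are given in electronic energy, in the gas phase, at ωB97M-V/def2-TZVP//B3LYP-D3(BJ)/def2-SVP.

On that footing the calculation finds a 33.9 kcal/mol barrier in electronic energy above the reactant at its lowest located minimum at ωB97M-V/def2-TZVP//B3LYP-D3(BJ)/def2-SVP in the gas phase. What does the zero-point energy do to it? Here going from electronic energy to electronic energy with zero-point energy at B3LYP-D3(BJ)/def2-SVP in the gas phase lowers the barrier, counted from the reactant at its lowest located minimum, by 1.3 kcal/mol. The thermal terms are the next thing to know, and going from electronic energy to enthalpy at B3LYP-D3(BJ)/def2-SVP in the gas phase lowers the barrier, counted from the reactant at its lowest located minimum, by 1.6 kcal/mol. With the harmonic free energy, going from electronic energy to free energy (harmonic, 1 atm) at B3LYP-D3(BJ)/def2-SVP in the gas phase moves the barrier, counted from the reactant at its lowest located minimum, by 0.6 kcal/mol, which counts as about the same. Are the soft vibrations handled safely in a harmonic count? With the other treatment the step has a 33.0 kcal/mol barrier in free energy (low modes after Grimme, 1 atm) above the reactant at its lowest located minimum at ωB97M-V/def2-TZVP//B3LYP-D3(BJ)/def2-SVP in the gas phase. One choice is left. The standard state of a free energy for dissolved species is a concentration of one mole per litre in place of a pressure of one atmosphere. Quoted for that state, the same saddle point stands as a 33.0 kcal/mol barrier in free energy (low modes after Grimme, 1 M) above the reactant at its lowest located minimum at ωB97M-V/def2-TZVP//B3LYP-D3(BJ)/def2-SVP in the gas phase.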